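`Cl[C:5]1=[CH:6][CH:3]=[CH:4]C1.NC(=O)[CH:8]=[CH2:7]`

Two bonds have to be made in this step: C5-C8 forms and C4-C7 forms, and nothing is broken outright. The partners are the chlorinated diene `Cl[C:5]1=[CH:6][CH:3]=[CH:4]C1`, whose ring has five members as drawn, and the alkene `[CH2:7]=[CH:8]C(N)=O`, which carries a primary amide group on C8. In the diene, C5 bears the chlorine atom and C4 is the other terminus. Within the diene, C5-C6 drops to a single bond and C3-C4 drops to a single bond, while C6-C3 rises to a double bond. In the alkene, C8-C7 drops to a single bond. The product `NC(=O)[C@H:8]1[CH2:7][C@H:4]2[CH:3]=[CH:6][C@:5]1(Cl)C2` is bicyclic, with chlorine on the bridgehead C5 and the amide group on the neighbouring C8. At the saddle point the reacting atoms form a ring of six atoms, with the diene s-cis and the approach endo. The saddle point and the minima on both sides were optimised at B3LYP-D3(BJ)/def2-SVP; every other level discussed below is a single point on those structures.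

What this case can show is limited to one matter. By how much does the barrier of this one step differ when the energy is evaluated at another level, and in which direction? As to conventions, what follows is electronic energy at B3LYP-D3(BJ)/def2-SVP in the gas phase wherever nothing else is named, with each barrier counted from the separated molecules.

The shifts come before the absolute values. With the basis set exchanged, going from B3LYP-D3(BJ)/def2-SVP to B3LYP-D3(BJ)/def2-TZVP//B3LYP-D3(BJ)/def2-SVP, in electronic energy in the gas phase, raises the barrier, counted from the separated molecules, by 4.6 kcal/mol. With both method and basis set exchanged, going from B3LYP-D3(BJ)/def2-SVP to M06-2X/6-311+G(d,p)//B3LYP-D3(BJ)/def2-SVP, in electronic energy in the gas phase, raises the barrier, counted from the separated molecules, by 3.1 kcal/mol.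

How high, then, is the barrier at each of the three levels? For this saddle point, keeping the structures of the saddle point and of the minima on both sides as B3LYP-D3(BJ)/def2-SVP gave them, the barrier in electronic energy above the separated molecules in the gas phase is 5.6 kcal/mol at B3LYP-D3(BJ)/def2-SVP, 10.1 kcal/mol at B3LYP-D3(BJ)/def2-TZVP and 8.7 kcal/mol at M06-2X/6-311+G(d,p).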